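Look at the groups around the reacting atoms in `C=[C:4]=[CH:7][N:9]=[C:6](C)C>>C=[C:4]1[CH:7]=[N:9][C:6]1(C)C`: C6 carries two methyl groups, C4 carries a terminal methylene group, and C7 carries one hydrogen. The steps classed with this one are steps that start from one molecule, taken from a public data set and computed anew; they share one pattern of bonds with it: a carbon-carbon bond forms, a carbon-nitrogen single bond becomes a double bond, a carbon-carbon double bond becomes a single bond and a carbon-nitrogen double bond becomes a single bond. Membership goes by the changing bonds and by which of them share an atom, not by what else the molecule bears; the largest member has 10 non-hydrogen atoms.

What do you have on the left? You have one open-chain molecule with seven non-hydrogen atoms, built from two parts. The allene part is the methylene carbon, C4 and C7, joined by two consecutive double bonds. The imine part is N9 double-bonded to C6. N9 bears no hydrogen and links the two parts through its single bond to C7. Where do the reacting atoms stand? C4 is the central carbon of the allene, and C6 is the imine carbon, three bonds away from it along the chain. Which bonds change? C6-C4 forms, joining those two carbons. C7-C4 drops to a single bond, C7-N9 rises to a double bond, and C6-N9 drops to a single bond. What is new in the product? It has a ring of four atoms, C4, C7, N9 and C6, with the methylene group double-bonded to C4 outside the ring. C6 now bears four single bonds, to its two methyl groups, C4 and N9, while C7 bears its hydrogen, a single bond to C4 and a double bond to N9.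

Counted from the minimum at the reactant end of the path: electronic energies, gas phase, geometries from B3LYP-D3(BJ)/def2-SVP throughout. This step's barrier is 36.5 kcal/mol at B3LYP-D3(BJ)/def2-SVP and 36.8 kcal/mol at ωB97M-V/def2-TZVP: it moves by +0.3 kcal/mol. Of its class 289 steps are computed alike: for them that move has a median of -0.8 kcal/mol, and eight of ten lie between -3.4 kcal/mol and +0.7 kcal/mol: this step lies inside that span. The class's median move, -0.8 kcal/mol, is smaller than the allowance, so it is the allowance that counts; what carries over to a next step computed alike is the barrier at B3LYP-D3(BJ)/def2-SVP plus the class's median, with an allowance of 2.6 kcal/mol, as an estimate of the barrier at ωB97M-V/def2-TZVP: in the class itself that held for eight of ten or more of the steps. For this step the sum of 36.5 kcal/mol and the median is 35.7 kcal/mol; the barrier at ωB97M-V/def2-TZVP is 36.8 kcal/mol, 1.1 kcal/mol away, within the allowance; without the median the distance is 0.3 kcal/mol; for this one step adding the median widens the miss. This step is one of the 289 steps counted.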